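Look at the drawing with me: `CC(C)(C)/[C:9]([CH3:7])=[CH:1]/[CH:8]=[O:2]>>CC(C)(C)[C:9](=[CH2:7])/[CH:1]=[CH:8]\[OH:2]`. On the left, C9 carries a tert-butyl group and the methyl carbon C7, and a double bond joins C9 to C1. C1 bears one hydrogen and is bonded to C8, the aldehyde carbon, whose carbonyl oxygen is O2. The step drawn here, read from left to right, is a [1,5] sigmatropic shift of hydrogen from a methyl group, cis to the carbonyl group, to the oxygen of an enone or enal, giving a dienol.

What is the molecule on each side? You begin with an enal and arrive at a dienol, whose two double bonds are C7-C9 and C1-C8. Which bonds are new, and which are gone? H7 passes from C7 to O2: H7-O2 forms and H7-C7 breaks. C7-C9 rises to a double bond, and so does C1-C8. C9-C1 drops to a single bond, as does C8-O2. What sits at the reacting atoms on the right? C7 is a methylene end with two hydrogens, and O2 is the oxygen of a hydroxyl group on C8.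

One set of geometries, optimised at B3LYP-D3(BJ)/def2-SVP, serves both levels; all energies are electronic energies in the gas phase; reaction energies are differences between the reactant and the product, each at its lowest located minimum. At M06-2X/def2-TZVP this step's reaction energy is 6.9 kcal/mol; at ωB97M-V/def2-TZVP it is 8.6 kcal/mol, a shift of +1.7 kcal/mol. Within the class, over 153 counted steps, the shift has its median at +1.8 kcal/mol; +1.5 kcal/mol to +2.0 kcal/mol holds eight of ten; this step is among those counted and lies inside that span. As to a further step of the class, add 1.8 kcal/mol to its reaction energy at M06-2X/def2-TZVP to estimate the one at ωB97M-V/def2-TZVP, with a margin of 0.3 kcal/mol, that span's farthest reach from its median; that margin is on the change of level alone. This step by the rule: 6.9 kcal/mol plus 1.8 kcal/mol comes to 8.7 kcal/mol, against 8.6 kcal/mol at ωB97M-V/def2-TZVP, 0.1 kcal/mol away, inside the margin.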